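`c1ccc([C:8]#[N+:9][N-:2][CH:6]=[CH2:4])cc1`

Bonds to make and break, by label, along the chain C8, N9, N2, C6, C4: `c1ccc([C:8]#[N+:9][N-:2][CH:6]=[CH2:4])cc1>>c1ccc([C:8]2=[N:9][N:2]=[CH:6][CH2:4]2)cc1`. The step drawn here, read from left to right, is a 1,5-electrocyclisation of an N-vinyl nitrile imine.

Left side: one open-chain molecule. A phenyl ring sits on C8, C8 is triple-bonded to N9, N9 is singly bonded to N2, and N2 carries the vinyl group, in which C6 is joined to C4 by a double bond. N9 bears a formal plus charge and N2 a formal minus charge. C6 has one hydrogen and C4 has two, which makes C4 a methylene end. Right side: one neutral molecule, a five-membered ring of C8, N9, N2, C6 and C4, with the phenyl ring on C8. C8-C4 is the new bond, and it closes the ring. No bond is lost outright as drawn; the other changes are changes of bond order. C8-N9, triple on the left, is a double bond on the right. N2-C6 rises to a double bond. C6-C4 drops to a single bond. On the right, C8 has three partners: the phenyl ring, N9 and C4. C4 is the one ring atom joined to both its ring neighbours by single bonds.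

One set of geometries, optimised at B3LYP-D3(BJ)/def2-SVP, serves both levels; by reaction energy is meant the difference between the reactant and the product, each at its lowest located minimum; the comparison is of electronic energies in the gas phase. For this step the calculation gives a reaction energy of -43.4 kcal/mol at M06-2X/def2-TZVP and of -49.7 kcal/mol at ωB97M-V/def2-TZVP, a shift of -6.3 kcal/mol. Over 133 counted steps of this class, the same change of level shifts the reaction energy by -5.8 kcal/mol in the median, by -6.5 kcal/mol to -5.1 kcal/mol in eight of ten; this step, one of those counted, lies inside that span. With a further step of this class in hand, take 5.8 kcal/mol off its reaction energy at M06-2X/def2-TZVP to estimate the one at ωB97M-V/def2-TZVP, give or take 0.7 kcal/mol (how far that span reaches from its median); the margin tells how well the one level can stand in for the other in this class, not how accurate either is. On this step: -43.4 kcal/mol less 5.8 kcal/mol gives -49.2 kcal/mol; at ωB97M-V/def2-TZVP the calculation gives -49.7 kcal/mol, a gap of 0.5 kcal/mol, inside the margin.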